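How high is the barrier of this step, when one saddle point can be quoted with several numbers?

Begin with the drawing: `c1(O)c2cccc(c2[n:9]cc1C(N(c1ccccc1)C)=O)SC.c1c(ccc(c1)F)[CH2:2][Br:8]>>CSc1c2c(ccc1)c(c(c[n+:9]2[CH2:2]c1ccc(F)cc1)C(N(c1ccccc1)C)=O)O.[Br-:8]`. In the substrate, N9 is a ring nitrogen bonded only to its two ring neighbours. One neighbour is a ring carbon bearing hydrogen, and beside that carbon stands the carbon with the amide group. The other neighbour is a ring-fusion carbon, and beside it stands the carbon with the methylthio group. In the fluorobenzyl bromide, C2 is a methylene carbon bonded to Br8 and to a benzene ring with fluorine at the opposite ring position. On the right of the arrow, N9-C2 is a new bond, N9 has a formal positive charge, and C2-Br8 breaks, leaving bromide.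

What happens here is a halide displacement at carbon by a pyridine-type ring nitrogen.

Two questions are open. Which kind of energy does a quoted barrier use? From which zero is it counted?

To fix one setting, barriers count from the separated molecules, in gas-phase electronic energy, unless said otherwise. Behind both energies and geometries stands OrbMol v2, a neural network potential. Here the calculation gives a 26.2 kcal/mol barrier in electronic energy above the isolated molecules. The path was followed from a single starting conformer.

Now for free energy, with its low modes treated after Grimme. That treatment counts each vibration as something between an oscillator and a free rotor, and the softer the vibration, the closer it stands to the rotor. The same saddle point now carries a 40.8 kcal/mol barrier in free energy (Grimme's treatment of low modes, 1 atm and 298 K) above the isolated molecules. The barrier from the isolated molecules goes up by 14.6 kcal/mol as free energy is used instead of electronic energy.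

Next, the zero. Barriers for two partners are counted from the molecules apart or from the minimum that they form with each other. The second choice gives a 38.9 kcal/mol barrier in electronic energy above the two partners' complex. From the complex of the two partners the electronic barrier is 12.7 kcal/mol higher than from the separate molecules. In free energy, the second choice gives a 39.0 kcal/mol barrier in free energy above the complex of both partners. The potential mimics ωB97M-V with def2-TZVPD.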